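`C[Se@@:4](=[O:1])[CH2:6]/[CH:3]=[CH:5]/c1ccco1`

Question: the bond to be made is C5-O1 and the bond to be broken is C6-Se4; what are the molecules on the two sides of `C[Se@@:4](=[O:1])[CH2:6]/[CH:3]=[CH:5]/c1ccco1>>C[Se:4][O:1][C@H:5](c1ccco1)[CH:3]=[CH2:6]`, and what sits at the reacting atoms?

The step drawn here, read from left to right, is a [2,3]-sigmatropic rearrangement of an allylic sulfoxide or selenoxide (the Mislow-Evans type).

The reactant is a selenoxide, drawn with no formal charges. Se4 carries a methyl group, the doubly bonded O1 and the methylene carbon C6. C6 is joined to C3, and C3 is joined by a trans double bond to C5. C5 bears one hydrogen and a furan ring, bonded through the ring carbon next to the ring oxygen. On the product side, C5 carries O1, one hydrogen, the furan ring and C3. O1 links C5 to Se4, and Se4 bears the methyl group. Se4-O1 drops to a single bond. C5-C3 drops to a single bond, and C3-C6 rises to a double bond, with C3 and C6 forming a vinyl group on C5. The stereocentre of the reactant stands at Se4, that of the product at C5. The reacting atoms O1, Se4, C6, C3 and C5 form a ring of five atoms at the transition state.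

Each reaction energy is taken between the reactant and the product, each at its lowest located minimum; electronic energies in the gas phase are used throughout; both levels are run on one set of geometries, from B3LYP-D3(BJ)/def2-SVP. The reaction energy of this step is -9.5 kcal/mol at B3LYP-D3(BJ)/def2-SVP, -3.3 kcal/mol at B3LYP-D3(BJ)/def2-TZVP, a shift of +6.2 kcal/mol. Over 139 counted steps of this class, the median shift is +11.6 kcal/mol and eight of ten fall between +6.5 kcal/mol and +13.0 kcal/mol; among those counted, this step lies under that span. On a further step of the class, the estimate of the reaction energy at B3LYP-D3(BJ)/def2-TZVP is the value at B3LYP-D3(BJ)/def2-SVP plus 11.6 kcal/mol, allowing 5.1 kcal/mol (how far the span above reaches from its median); the margin is on the shift between the two levels alone, not on how accurate either level is. Worked on this step, -9.5 kcal/mol plus 11.6 kcal/mol makes 2.1 kcal/mol; the value computed at B3LYP-D3(BJ)/def2-TZVP is -3.3 kcal/mol, a gap of 5.4 kcal/mol, outside the margin.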